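Start with the groups around the reacting atoms in the drawing: `C[N+:6](C)([CH2:2][C:9](C(F)F)=[CH2:8])[O-:3]>>C[N:6](C)[O:3][CH2:8][C:9](C(F)F)=[CH2:2]`. As drawn, from left to right, this step is a [2,3]-Meisenheimer rearrangement of an allylic amine oxide.

On the left, N6 carries a formal positive charge and O3, bonded directly to it, a formal negative charge. Two methyl groups sit on N6 as well, and its fourth bond goes to the methylene carbon C2. C2 is joined to C9, the inner alkene carbon, which bears a difluoromethyl group. The double bond lies between C9 and C8, and C8 is a methylene end with two hydrogens. On the right stands an uncharged molecule, a hydroxylamine with a dimethylamino nitrogen, whose oxygen carries an allyl chain. O3 is bonded to N6 on one side and to the methylene carbon C8 on the other. C8 is joined by a single bond to C9, and the chain ends in C2 as a methylene end, double-bonded to C9. The new bond is C8-O3. The bond that is gone is C2-N6. C9-C2 rises to a double bond, and C8-C9 drops to a single bond.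

Each reaction energy is taken between the reactant and the product, each at its lowest located minimum; both levels are run on one set of geometries, from B3LYP-D3(BJ)/def2-SVP; the energies are electronic, in the gas phase. From B3LYP-D3(BJ)/def2-SVP to B3LYP-D3(BJ)/def2-TZVP this step's reaction energy goes from -13.9 kcal/mol to -10.1 kcal/mol, a shift of +3.8 kcal/mol. For this class (91 counted steps), the shift has its median at +3.5 kcal/mol; +2.6 kcal/mol to +4.5 kcal/mol holds eight of ten; this step, one of those counted, lies inside that span. For a further step in this class, the estimate of the reaction energy at B3LYP-D3(BJ)/def2-TZVP is the value at B3LYP-D3(BJ)/def2-SVP plus 3.5 kcal/mol, with a margin of 1.0 kcal/mol (how far that span reaches from its median); what the margin covers is the shift's spread among the counted steps, not the error of either level. Applied to this step, the rule turns -13.9 kcal/mol into -10.4 kcal/mol (plus 3.5 kcal/mol); the calculation at B3LYP-D3(BJ)/def2-TZVP has -10.1 kcal/mol, 0.3 kcal/mol away, inside the margin; taken over unchanged, the value at B3LYP-D3(BJ)/def2-SVP would lie 3.8 kcal/mol from the one at B3LYP-D3(BJ)/def2-TZVP.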